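Which bonds have to be made and broken in `C/[N+:4]([CH2-:3])=[CH:6]/C#N.CCO[C:7]#[CH:8]>>CCO[C:7]1=[CH:8][C@H:6](C#N)[N:4](C)[CH2:3]1`? C6-C8 forms and C3-C7 forms. C8-C7 drops to a double bond. No bond breaks, and every atom of both reactants ends up in the one product.

What does the reactant with the nitrogen bring? C3 is a methylene end with a negative formal charge, and it is bonded to N4. N4 has a positive formal charge, carries a methyl group and is double bonded to C6 as drawn. C6 has one hydrogen and the cyano group. The two formal charges cancel, so this structure is neutral as a whole.

What does the other reactant bring? Its reacting atoms are the two ends of a triple bond. C7 bears the ethoxy group through its oxygen, and C8 bears one hydrogen.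

Which end meets which? The labels answer that. C3, the methylene end, joins C7, the carbon with the ethoxy group. C6, the carbon with the cyano group, joins C8, the carbon with the hydrogen.

What comes out? The product `CCO[C:7]1=[CH:8][C@H:6](C#N)[N:4](C)[CH2:3]1` is a five-membered ring with one nitrogen atom in it. Going round the ring, the atoms run N4, C3, C7, C8, C6 and back to N4. C7 and C8 share the one double bond of the ring. N4 is neutral in the product, with single bonds to C3, to C6 and to its methyl group. C6 is a stereocentre as drawn, bearing hydrogen, the cyano group, N4 and C8. The ethoxy, methyl and cyano groups carry through as they stand in the reactants.

How high is the saddle point between these structures?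

Energies are electronic, at B3LYP-D3(BJ)/def2-SVP; the barrier is counted from the complex of the two partners; each number in a solvent rests on single points at the gas-phase geometries and is set against the gas phase; 0.5 kcal/mol or less counts as about the same. The calculation finds a barrier of 7.6 kcal/mol in the gas phase for this step.

In acetonitrile the conductor-like model raises the barrier by 1.1 kcal/mol and SMD raises it by 1.2 kcal/mol. In toluene the conductor-like model raises the barrier by 0.6 kcal/mol and SMD raises it by 0.4 kcal/mol: the second counts as about the same as in the gas phase. Between the two solvents in the conductor-like model the barrier differs by 0.5 kcal/mol, which counts as about the same.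

Charges are IAO charges. The labelled atoms are C3, N4 and C6 of the reactant with the formal charges and C7 and C8 of the reactant with the triple bond, and at them C6-C8 forms, C3-C7 forms and C8-C7 drops to a double bond. Signs aside, the labelled atoms bear 0.19 e less charge at the transition state than at the reactant end of the path. In every 100 steps computed alike whose labelled atoms bear over 0.10 e less charge, signs aside, at the transition state, acetonitrile in the conductor-like model lowers the barrier in 31, raises it in 33 and leaves it about the same in 36: this step belongs to the 33 with the higher barrier; in SMD acetonitrile raises this step's barrier.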